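Notes to self on this step, read off the drawing: `CC(C[CH:3]=[O:1])[CH:6](C)[NH2:9]>>[H]/[N:9]=[C:6](\C)C(C)C[CH2:3][OH:1]`. The reactant `C[CH:6]([NH2:9])C(C)C[CH:3]=[O:1]` has an aldehyde group at one end of the chain, carbon C3 double-bonded to O1. At the other end sits C6, which carries a methyl group, the hydrogen H6 and the amino nitrogen N9; H9 is one of the hydrogens on N9. Between C6 and C3 lie a carbon with its own methyl group and a methylene group. In the product `[H]/[N:9]=[C:6](\C)C(C)C[CH2:3][OH:1]` the aldehyde has become a primary alcohol and C6 is an imine carbon.

Bookkeeping of bonds. C6-H6 breaks and C3-H6 forms, so H6 changes from one carbon to the other. N9-H9 breaks and O1-H9 forms, so H9 changes from nitrogen to oxygen. C6-N9 rises to a double bond, and C3-O1 drops to a single bond. The reacting atoms C6, H6, C3, O1, H9 and N9 make a ring of six atoms at the transition state.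

What would one guess from the structures alone? The forecaster reasoned that the move of H9 from nitrogen to oxygen should be the easier and more polar of the two transfers. It reasoned that lone-pair character growing on N9 would push electron density toward C6 and should help H6 leave as a hydride. The forecaster concluded that O1-H9 should be the more advanced bond at the saddle point, with O1-H9 expected fairly short and C6-H6 expected stretched to roughly the middle of its change. For the energy, the forecaster argued that the cost should come mainly from moving a hydride between two carbons through a bent arrangement, and that a double hydrogen transfer between neutral closed-shell groups should demand a high barrier.

Now the geometry of the saddle point. The calculation gives C3-H6 at 1.25 Å and O1-H9 at 1.59 Å and C6-H6 at 1.62 Å and N9-H9 at 1.08 Å at the transition state. On the oxygen-hydrogen distance: the forecast of 1.15 Å for O1-H9 came out 0.44 Å too short. On the breaking carbon-hydrogen distance: the forecast of 1.35 Å for C6-H6 came out 0.27 Å too short.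

How far has each bond come? A convention to keep in mind: bond orders are Wiberg bond orders in the IAO basis and charges are IAO charges, at B3LYP-D3(BJ)/def2-SVP on the data set's geometries. For the pair of bonds around H6, C6-H6 has made 70% of its change in bond order at the transition state, and C3-H6 has made 66% of its change in bond order. For the pair around H9, N9-H9 has made 22% of its change in bond order, and O1-H9 has made 20% of its change in bond order. On the two bonds that were compared: the blind forecast that O1-H9 would be further along than C6-H6 at the transition state does not hold: at the transition state, C6-H6 is further along than O1-H9. Within each hydrogen's pair the shares sit side by side: at the transition state, C6-H6 and C3-H6 are about equally far along, and N9-H9 and O1-H9 are about equally far along at the transition state. The two heavy-atom bonds of the ring show up as C6-N9 with a bond order of 1.41 at the transition state and C3-O1 with a bond order of 1.32. Does H6 look like a hydride in the charges? The calculation gives H6 with a charge of 0.04 e, next to C6 with a charge of 0.20 e and C3 with a charge of 0.09 e. For the position of the saddle point overall, on average the four forming and breaking bonds stand at 44% of their change in bond order, and this is a central transition state.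

Now the energies. A convention to note: what follows is electronic energy at B3LYP-D3/TZVP in the gas phase wherever nothing else is named, with each barrier counted from the reactant as the data set optimised it on its own. The RGD1 data set gives the energies, at B3LYP-D3/TZVP; ours, on the set's geometries, are the bond orders and charges, at B3LYP-D3(BJ)/def2-SVP; the set assigned the saddle point to this reaction with a trained classifier, and it reports no path followed from it at a DFT level. The calculation gives a barrier in electronic energy at B3LYP-D3/TZVP in the gas phase (above the reactant as the data set optimised it on its own) that comes to 42.5 kcal/mol. On the barrier: the blind forecast of 39.0 kcal/mol for the barrier in electronic energy at B3LYP-D3/TZVP in the gas phase (above the reactant as the data set optimised it on its own) came out 3.5 kcal/mol too low. Comparing the two sides, the calculation gives a reaction energy of 1.9 kcal/mol in electronic energy at B3LYP-D3/TZVP in the gas phase (between the molecules of the two sides, each as the data set optimised it on its own). For the way back, from imine alcohol to amino aldehyde, the calculation gives a reverse barrier of 40.6 kcal/mol in electronic energy at B3LYP-D3/TZVP in the gas phase (above the product as the data set optimised it on its own).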